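On the left of `COC(=O)[C:4](C#N)=[N+:9]=[N-:1].N#CC[CH:8]=[CH2:2]>>COC(=O)[C@:4]1(C#N)[N:9]=[N:1][CH2:2][C@@H:8]1CC#N`, the carbon C4 of the diazo compound carries a methyl ester group and a cyano group, and the alkene has a cyanomethyl group on C8 and two hydrogens on C2. The step drawn here, read from left to right, is a 1,3-dipolar cycloaddition of a diazo compound to an alkene. The diazo compound reacts through a chain of three atoms, C4, N9 and N1, with a formal positive charge on the middle atom N9 and a formal negative charge on the terminal atom N1. The alkene reacts through the two carbons of its double bond: C8 is the internal carbon and C2 the methylene end. The product is one molecule, a five-membered ring made of C4, N9, N1, C2 and C8. Two bonds form: C4-C8 joins the carbon bearing the ester and cyano groups to the carbon bearing the cyanomethyl group, and N1-C2 joins the terminal nitrogen to the methylene end. C4-N9 drops to a single bond, and C8-C2 drops to a single bond. The formal charges of the diazo group are gone on the product side, where the one double bond of the ring lies between the two nitrogens. C4 and C8 are neighbouring stereocentres of the product, each drawn with a defined configuration. Each reaction energy is the difference between the separate, relaxed molecules of the two sides: what the product side has, less what the reactant side has; the level is B3LYP-D3(BJ)/def2-SVP in the gas phase, for geometries and harmonic frequencies too; the class is one in which two molecules become one. In electronic energy the reaction energy is -22.6 kcal/mol, with zero-point energy -18.5 kcal/mol: this step's correction comes to +4.1 kcal/mol. Every vibration keeps some energy even at absolute zero, its zero-point energy; where two molecules join, part of their translation and rotation turns into new vibrations, which add to the product side's zero-point energy. Over 22,029 computed steps of every class in which two molecules become one (up to 28 non-hydrogen atoms), +4.5 kcal/mol is the median correction, and from +3.4 kcal/mol to +5.6 kcal/mol lie four in five; where no class is known, add 4.5 kcal/mol to the electronic reaction energy and keep a margin of 1.1 kcal/mol. That margin comes from the classes counted, most of them cycloadditions, and holds less often outside them. For the 719 steps counted in this class alone the correction has a median of +4.9 kcal/mol and spans +4.1 kcal/mol to +5.6 kcal/mol in four cases of five; the step told here stands at the lower end of that range. On a further step of the class the estimate of the reaction energy with zero-point energy is its electronic reaction energy plus 4.9 kcal/mol, give or take 0.8 kcal/mol, that range's farthest reach from its median; neither margin says how accurate a reaction energy is at this level: each measures the spread of the correction. The coarser rule, worked on this step, gives -18.1 kcal/mol where the calculation has -18.5 kcal/mol: 0.4 kcal/mol apart, inside the coarser rule's margin of 1.1 kcal/mol. By the class's rule the estimate is -22.6 kcal/mol plus 4.9 kcal/mol, or -17.7 kcal/mol: a gap of 0.8 kcal/mol to the computed -18.5 kcal/mol, inside that rule's margin of 0.8 kcal/mol; the nearer estimate is the coarser one.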